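`O=C[C:4]1=[CH:3][C@H:6](c2ccccc2)[N:9]=[N:1][CH2:7]1>>O=C[C:4](/[CH:3]=[CH:6]/c1ccccc1)=[CH2:7].[N:9]#[N:1]`

`COC(=O)O[C:4]1=[CH:3][C@H:6](c2ccccc2)[N:9]=[N:1][CH2:7]1>>COC(=O)O[C:4](/[CH:3]=[CH:6]/c1ccccc1)=[CH2:7].[N:9]#[N:1]`

Each of the two reactions drawn here, read from left to right, is a retro-Diels-Alder loss of dinitrogen from a 3,6-dihydropyridazine to a diene.

The one change between the two structures is the group on C4: the formyl member carries a formyl group there, joined through its carbon, and the methoxycarbonyloxy member carries a methoxycarbonyloxy group, joined through an oxygen. Each reactant is a six-membered ring with two adjacent nitrogen atoms. Going round the ring, C4 is double-bonded to C3, C3 is joined to C6, C6 to N9, N9 is double-bonded to N1, N1 is joined to C7, and C7 closes back onto C4. C6 is a stereocentre and bears a phenyl group and one hydrogen. In both members the same two bonds break, C6-N9 and C7-N1, and no bond forms between atoms that were apart. The drawn bonds of the remaining atoms rearrange: N1-N9 rises to a triple bond, C3-C6 and C4-C7 each rise to a double bond, and C3-C4 drops to a single bond. C4 is an end of neither breaking bond; it stands next to C7, an end of C7-N1, and two bonds from C6, an end of C6-N9. The products are dinitrogen, made of N1 and N9, and an open-chain diene whose terminal carbons are C7, a methylene end, and C6, with its phenyl group; the changed group stays on C4, an inner carbon of the diene.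

The numbers compared are barriers at B3LYP-D3(BJ)/def2-SVP in the gas phase; two barriers that lie 1.0 kcal/mol or less apart count as too close to call; each structure is optimised at B3LYP-D3(BJ)/def2-SVP, and the harmonic frequencies are computed on it at the same level; either member's barrier starts from the reactant at its lowest located minimum; to get the zero-point-corrected energy, the harmonic vibrations' zero-point energy is added to the electronic energy.

The formyl member comes to a barrier of 4.4 kcal/mol in electronic energy, the methoxycarbonyloxy member to one of 8.6 kcal/mol; the gap is 4.2 kcal/mol, and the lower barrier is the formyl member's.

In the zero-point-corrected energy one finds a barrier of 2.7 kcal/mol for the formyl member and of 6.6 kcal/mol for the methoxycarbonyloxy member: the formyl member has the lower one, by 3.9 kcal/mol.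

Between electronic energy and the zero-point-corrected energy the two barriers move by -1.7 kcal/mol (the formyl member) and -2.0 kcal/mol (the methoxycarbonyloxy member); the gap, the methoxycarbonyloxy member's barrier less the formyl member's, goes from +4.2 kcal/mol to +3.9 kcal/mol: a move of 0.3 kcal/mol.

For the 315 pairs counted in this class, which 253 reactions make up, barriers move by 1.8 kcal/mol in the median, gaps by 0.1 kcal/mol, each taken without its sign; in eight of ten pairs the gap moves by 0.3 kcal/mol at most; where the gap is called in electronic energy, in 144 pairs, the order holds in the zero-point-corrected energy in 131, turns in none and is too close to call in 13; the count holds this pair too.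

Should a further pair of this class come up, the estimate of the gap in the zero-point-corrected energy is the gap in electronic energy, to within 0.3 kcal/mol in eight cases of ten; the barriers themselves move at least twice as far: 1.8 kcal/mol in the median against 0.1 kcal/mol; how true the harmonic treatment is lies outside these numbers.

The gap of this pair moves by 0.3 kcal/mol, which lies within the 0.3 kcal/mol of eight in ten; the pair's order holds: the formyl member has the lower barrier in electronic energy and in the zero-point-corrected energy.

How often such an estimate holds was counted on some computed cases of the class; for further cases it may hold less often.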